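`[H]/N=[C:8](/[C:2](O)=[O:6])[C:3](=C)N`

Start with what you can see in `[H]/N=[C:8](/[C:2](=O)O)[C:3](N)=[CH2:5]`. C8 is the imine carbon, and its nitrogen carries a hydrogen. On one side C8 holds C2, the carbon of a carboxylic acid group, whose carbonyl oxygen will be called O6. On the other side C8 holds C3, and C3 bears an amino group and a double bond to the methylene end C5.

So what can move? Two carbons stand on C8, and either one can leave it. Each path ends in a ketenimine at C8, with a different carbon lost from that atom.

Path 1 is this step: `[H]/N=[C:8](/[C:2](=O)O)[C:3](N)=[CH2:5]>>N=[C:8]=[C:3](N)[CH2:5][C:2](=O)O`. The acid carbon moves from C8 to the methylene end. C5-C2 forms and C2-C8 breaks, C3-C8 rises to a double bond and C5-C3 drops to a single bond. The reacting atoms C5, C2, C8 and C3 make up a ring of four atoms at the transition state.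

Path 2 is this step: `[H]/N=[C:8](/[C:2](O)=[O:6])[C:3](=C)N>>C=[C:3](N)[O:6][C:2](O)=[C:8]=N`. Here C3 moves from C8 to the carbonyl oxygen. C3-O6 forms and C8-C3 breaks, C2-C8 rises to a double bond and C2-O6 drops to a single bond. Again the transition state holds a ring of four atoms, now C3, O6, C2 and C8.

What would you expect from these structures alone? The forecaster reasoned that the polarity in path 1 would match. It argued that C5 should be the nucleophilic end of an enamine and that C2 should be an electrophilic carbonyl carbon. It thought that the push from the amino nitrogen and the pull of the acid group would work together along the whole path. For path 2 the forecaster expected a mismatch. It reasoned that C3 would be unwilling to accept a weakly nucleophilic oxygen. It judged that the C8-C3 bond would be stronger than the C2-C8 bond of path 1. The forecaster expected that path 1 would have the clearly lower barrier.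

The level is ωB97M-V/def2-TZVP//B3LYP-D3(BJ)/def2-SVP in the gas phase and the energies are given in electronic energy, unless something else is named; a barrier is counted from the minimum at the reactant end of the path. The blind forecast that path 1 would have the lower barrier holds: the barrier in electronic energy above the minimum at the reactant end of the path at ωB97M-V/def2-TZVP//B3LYP-D3(BJ)/def2-SVP in the gas phase on path 2, 96.8 kcal/mol, is higher than that on path 1, 74.2 kcal/mol. As for the size of the gap, the blind forecast of 14.0 kcal/mol for the gap by which path 1 would lie below the other, both barriers taken in electronic energy above the minimum at the reactant end of the path at ωB97M-V/def2-TZVP//B3LYP-D3(BJ)/def2-SVP in the gas phase, came out 8.6 kcal/mol too small.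

In the calculation, the barrier in electronic energy above the minimum at the reactant end of the path at ωB97M-V/def2-TZVP//B3LYP-D3(BJ)/def2-SVP in the gas phase of path 2 lies 22.6 kcal/mol above that of path 1. Path 1 is favoured over path 2, of the paths computed.

Where do the two paths end, relative to their common start? As computed, the reaction energy in electronic energy between the minima at the two ends of the path at ωB97M-V/def2-TZVP//B3LYP-D3(BJ)/def2-SVP in the gas phase on path 1, 11.3 kcal/mol, is lower than that on path 2, 52.4 kcal/mol.

Now to the transition states themselves. Bond orders are Wiberg bond orders in the IAO basis and charges are IAO charges, at B3LYP-D3(BJ)/def2-SVP. The transition state is central in both paths. The two paths are about the same in the mean share of their change in bond order that the two forming and breaking bonds have made and the synchronicity, all at the transition state.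

Which bond has moved on in each ring? C5-C2 is further along than C2-C8 at the transition state of path 1. The other ring has its own answer: C8-C3 is further along than C3-O6 at the transition state of path 2. C5-C2 is the bond that forms, C8-C3 the bond that breaks.

How is the charge spread over each ring? The calculation assigns a charge of 0.47 e on C2 at the transition state of path 1, a charge of 0.06 e on C8 and a charge of -0.36 e on C5. The ring of the other path carries a charge of 0.22 e on C3 at the transition state of path 2, a charge of -0.13 e on C8 and a charge of -0.42 e on O6.

C8 stands in both rings. Side by side, the charge on C8 at the transition state of path 1, 0.06 e, is more positive than that at the transition state of path 2, -0.13 e.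

Does the barrier go along with the charge on C8?

In this pair the lower barrier in electronic energy above the minimum at the reactant end of the path at ωB97M-V/def2-TZVP//B3LYP-D3(BJ)/def2-SVP in the gas phase goes with the more positive charge on C8 at the transition state.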